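The bonds to be made and broken are read off this drawing: `COc1ccc([C:6]#[N+:5][CH2-:9])cc1.C[CH:7]=[CH2:8]>>COc1ccc([C:6]2=[N:5][CH2:9][CH2:8][C@@H:7]2C)cc1`. The step drawn here, read from left to right, is a 1,3-dipolar cycloaddition of a nitrile ylide to an alkene. C6-C7 and C9-C8 are the two new bonds, and no bond breaks outright. On the left stand two molecules. One is the nitrile ylide, with a chain of three atoms, C6, N5 and C9: a triple bond joins C6 and N5, N5 bears a formal plus charge and C9 a formal minus charge. The other is propene, with its double bond between C7 and C8. On the right stands one molecule, a cyclic imine. Its ring has five members, one of them nitrogen. C7-C8 drops to a single bond. Between C6 and N5 the product has a double bond, and it carries no formal charges. C6 bears a benzene ring with a methoxy group in the para position. C9 is a methylene end with two hydrogens, and C8 is the methylene end of propene. C7 bears the methyl group, and the new bond C6-C7 places the methyl group and the benzene ring on neighbouring ring atoms. C7 is a stereocentre in the product, and the drawing gives it one configuration. The class is one in which two molecules become one; the geometries, the harmonic frequencies and the energies all come from one level, B3LYP-D3(BJ)/def2-SVP in the gas phase; for both reaction energies the reactant side's energy is taken off the product side's: a difference between the separate, relaxed molecules of the two sides; each species counts as an ideal gas at 1 atm, 298.15 K. The electronic reaction energy of this step, -70.7 kcal/mol, becomes -50.8 kcal/mol in free energy: the correction amounts to +19.9 kcal/mol. By itself the entropy term is +15.2 kcal/mol: of two molecules' translation and rotation only one molecule's is left in the product; beside the entropy term stands +4.7 kcal/mol of zero-point energy and thermal enthalpy. Class aside, over 22,021 computed steps in which two molecules become one, none larger than 28 non-hydrogen atoms, the corrections have their median at +18.1 kcal/mol; +16.1 kcal/mol to +19.7 kcal/mol holds four in five; where no class is known, add 18.1 kcal/mol to the electronic reaction energy and keep a margin of 2.0 kcal/mol. That count is mostly of cycloadditions, though, and a whole class of any kind can lie outside its margin, often at about 15 kcal/mol. In this one class 262 steps are counted: median correction +19.4 kcal/mol, four fifths of them between +18.3 kcal/mol and +20.3 kcal/mol; this step's own correction lies inside that range. With the class known, add 19.4 kcal/mol to a further step's electronic reaction energy to get the one in free energy, with a margin of 1.1 kcal/mol, that range's farthest reach from its median; the margins told here describe the correction's spread, not the reaction energy's accuracy. For this step the coarser estimate is -52.6 kcal/mol, the computed value -50.8 kcal/mol: 1.8 kcal/mol away, inside the coarser rule's margin of 2.0 kcal/mol. Worked with the class's median, -70.7 kcal/mol plus 19.4 kcal/mol comes to -51.3 kcal/mol, 0.5 kcal/mol from the computed -50.8 kcal/mol, inside the class's margin of 1.1 kcal/mol; here the class's rule comes nearer.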